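`C=CC[N+:6](=[CH2:2])[O-:5].C[C:4]#[C:9]C`

Five atoms form the ring in which the bonds change: C2, N6, O5, C9 and C4. I write the step down as drawn: `C=CC[N+:6](=[CH2:2])[O-:5].C[C:4]#[C:9]C>>C=CC[N:6]1[CH2:2][C:4](C)=[C:9](C)[O:5]1`.

As drawn, from left to right, this step is a 1,3-dipolar cycloaddition of a nitrone to an alkyne.

I read the left side. N6 carries the allyl group, a formal plus charge and a double bond to C2. C2 is a methylene end. O5 is bonded to N6 and carries a formal minus charge. In the other partner, C4 and C9 share a triple bond, and each of them carries a methyl group.

Now the right side. C2 is bonded to C4, and O5 is bonded to C9. So two new bonds form, C2-C4 and O5-C9. I walk around the product ring to check it: N6 to C2, C2 to C4, C4 to C9, C9 to O5, O5 back to N6. That makes five atoms, and the ring is closed.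

Next, what happens to the old bonds? C2-N6 drops to a single bond. C4-C9 is drawn triple on the left and double on the right. N6 and O5 are joined by a single bond in the product as drawn, and the right side carries no formal charges. The double bond of the allyl group is drawn alike on both sides, and I leave it alone.

That settles the drawing. I turn to the path, and I fix my terms. Throughout, unless something else is named, barriers are counted from the complex of the two partners and given in electronic energy, in the gas phase, at B3LYP-D3(BJ)/def2-SVP. Also, by bond order is meant the Wiberg bond order in the IAO basis, by charge the IAO charge.

Two new bonds mean two lengths and two bond orders to track. I start with C2-C4 and O5-C9. 1% of the way along the stretch of the path in which the bonds change, the electronic energy at B3LYP-D3(BJ)/def2-SVP in the gas phase lies 7.9 kcal/mol above the complex of the two partners; C2-C4 measures 2.67 Å (bond order 0.05), O5-C9 measures 2.54 Å (0.05).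

Where does the transition state lie? The transition state comes at 38% of the stretch of the path in which the bonds change.

How high is the barrier there? The calculation gives a 17.1 kcal/mol barrier in electronic energy above the complex of the two partners at B3LYP-D3(BJ)/def2-SVP in the gas phase. Beside it stands a 19.6 kcal/mol barrier in electronic energy above the complex of the two partners at ωB97M-V/def2-TZVP//B3LYP-D3(BJ)/def2-SVP in the gas phase.

How far have the bond changes come at that transition state? Judged by how far the bond changes have come at the transition state, 31% on average (under 40% early, over 60% late), the transition state is early; the per cent of the stretch says where it lies on the way, which is another measure.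

The path has a single stage.

I go on past the saddle point, with my eyes on the same two pairs of atoms, C2 with C4 and O5 with C9. 76% of the way along the stretch of the path in which the bonds change, the electronic energy at B3LYP-D3(BJ)/def2-SVP in the gas phase lies 8.0 kcal/mol below the complex of the two partners; C2-C4 measures 1.68 Å (bond order 0.87), O5-C9 measures 1.79 Å (0.72).

From the point at 76% of that stretch the energy has 34.1 kcal/mol yet to fall to the minimum at the product end of the path. The computed step has a -42.1 kcal/mol reaction energy in electronic energy between the minima at the two ends of the path at B3LYP-D3(BJ)/def2-SVP in the gas phase.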